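`C[C:8]1(C)[C:1](=O)[O:9][C@@H:4]1c1ccccc1Cl`

Start with what sits where. The molecule is built on a four-membered ring with one oxygen in it. C8 carries two methyl groups, and C1 beside it is the carbonyl carbon. O9 links C1 to C4. C4 carries one hydrogen and a benzene ring with a chlorine on the carbon next to the point of attachment. The step as drawn is `C[C:8]1(C)[C:1](=O)[O:9][C@@H:4]1c1ccccc1Cl>>C[C:8](C)=[CH:4]c1ccccc1Cl.O=[C:1]=[O:9]`. As drawn, from left to right, this step is a loss of carbon dioxide from a beta-lactone ([2+2] cycloreversion to an alkene). Two bonds break, C8-C1 and C4-O9. C8-C4 rises to a double bond, and O9-C1 rises to a double bond.

How high is the climb? From the structures alone one would expect the opening of the small ring to ease it. The forecaster thought that the aryl ring would support the positive charge building at C4 as the C4-O9 bond stretched. It reasoned that the two methyl groups on C8 would ease the departure too. The forecaster expected the reaction to release energy clearly. It reasoned that the ring would be destroyed and that strong new pi bonds would form in the alkene and in carbon dioxide. It also reasoned that one molecule would become two and that the aryl ring would conjugate with the new double bond.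

Now the energies. The level is ωB97M-V/def2-TZVP//B3LYP-D3(BJ)/def2-SVP in the gas phase and the energies are given in electronic energy, unless something else is named; a barrier is counted from the reactant at its lowest located minimum. For the saddle point the calculation finds a 46.6 kcal/mol barrier in electronic energy above the reactant at its lowest located minimum at ωB97M-V/def2-TZVP//B3LYP-D3(BJ)/def2-SVP in the gas phase. The blind forecast of 33.0 kcal/mol for the barrier in electronic energy above the reactant at its lowest located minimum at ωB97M-V/def2-TZVP//B3LYP-D3(BJ)/def2-SVP in the gas phase was 13.6 kcal/mol too low.

Zero-point energy is the energy of vibration that every molecule keeps even in its lowest state. Counting it, the saddle point stands at a 43.9 kcal/mol barrier in electronic energy with zero-point energy above the reactant at its lowest located minimum at ωB97M-V/def2-TZVP//B3LYP-D3(BJ)/def2-SVP in the gas phase. Enthalpy comes in with a 44.4 kcal/mol barrier in enthalpy above the reactant at its lowest located minimum at ωB97M-V/def2-TZVP//B3LYP-D3(BJ)/def2-SVP in the gas phase. The free energy step brings a 42.7 kcal/mol barrier in free energy (harmonic, 1 atm) above the reactant at its lowest located minimum at ωB97M-V/def2-TZVP//B3LYP-D3(BJ)/def2-SVP in the gas phase. A separate treatment of the low modes brings a 43.2 kcal/mol barrier in free energy (low modes after Grimme, 1 atm) above the reactant at its lowest located minimum at ωB97M-V/def2-TZVP//B3LYP-D3(BJ)/def2-SVP in the gas phase. The standard state comes next, and the harmonic count has a 42.7 kcal/mol barrier in free energy (harmonic, 1 M) above the reactant at its lowest located minimum at ωB97M-V/def2-TZVP//B3LYP-D3(BJ)/def2-SVP in the gas phase. The low-mode count has a 43.2 kcal/mol barrier in free energy (low modes after Grimme, 1 M) above the reactant at its lowest located minimum at ωB97M-V/def2-TZVP//B3LYP-D3(BJ)/def2-SVP in the gas phase.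

The other starting point is the end of the path itself, and there the calculation has a 46.6 kcal/mol barrier in electronic energy above the minimum at the reactant end of the path at ωB97M-V/def2-TZVP//B3LYP-D3(BJ)/def2-SVP in the gas phase.

That leaves the products. The geometry level shows a reaction energy in electronic energy between the minima at the two ends of the path at B3LYP-D3(BJ)/def2-SVP in the gas phase that comes to -13.3 kcal/mol. The path also shows a reaction energy in electronic energy between the minima at the two ends of the path at ωB97M-V/def2-TZVP//B3LYP-D3(BJ)/def2-SVP in the gas phase that comes to -10.9 kcal/mol. Separation brings a reaction energy in electronic energy between the separate, relaxed molecules of the two sides at ωB97M-V/def2-TZVP//B3LYP-D3(BJ)/def2-SVP in the gas phase that comes to -7.3 kcal/mol. The blind forecast of -20.0 kcal/mol for the reaction energy in electronic energy between the separate, relaxed molecules of the two sides at ωB97M-V/def2-TZVP//B3LYP-D3(BJ)/def2-SVP in the gas phase was 12.7 kcal/mol too low.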